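`C[n:9]1[n:3][n:7][c:6](-c2ccc(C(F)F)cc2)[n:4]1`

Groups at the reacting atoms, as drawn: a methyl group sits on N9, and C6 carries a phenyl ring with a difluoromethyl group at its para position. N3, N7 and N4 are bare ring nitrogens. The whole step, with labels: `C[n:9]1[n:3][n:7][c:6](-c2ccc(C(F)F)cc2)[n:4]1>>C[N-:9][N+:4]#[C:6]c1ccc(C(F)F)cc1.[N:3]#[N:7]`. As drawn, from left to right, this step is a loss of dinitrogen from a 2,5-disubstituted tetrazole to a nitrile imine.

Notes on the reactant, `C[n:9]1[n:3][n:7][c:6](-c2ccc(C(F)F)cc2)[n:4]1`. It is a tetrazole, and its ring holds five atoms, four nitrogens and one carbon. Going round with the labels from N9: N3, N7, C6, N4, and back to N9. So the methyl-bearing N9 stands between the two bare nitrogens N3 and N4, and the aryl-bearing C6 stands between the two bare nitrogens N7 and N4. N4 is the one atom bonded to both substituted ring atoms.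

Now what has to change. The two bonds that break are C6-N7 and N9-N3. These are the two links that tie the pair N3 and N7 to the other ring atoms, so that pair leaves as dinitrogen, `[N:3]#[N:7]`, and N3-N7 is drawn there as a triple bond. Each breaking bond has a substituted atom at one end and a bare nitrogen at the other: N9 with its methyl group in N9-N3, C6 with its aryl group in C6-N7.

What stays behind is an open chain of three atoms, C6, N4 and N9, with the aryl group at one end and the methyl group at the other: the nitrile imine `C[N-:9][N+:4]#[C:6]c1ccc(C(F)F)cc1`. As drawn, it has a negative formal charge on N9 and a positive one on N4, and C6-N4 is a triple bond. The charges cancel, so the product is neutral overall, like the tetrazole. The phenyl ring with its difluoromethyl group comes through the step unchanged, and so does the methyl group. Every bond drawn in the two products joins atoms that are already bonded in the reactant. One molecule goes in and two come out. The four bonds to keep in mind are thus C6-N7 and N9-N3, which break, and C6-N4 and N3-N7, both drawn as triple bonds on the product side.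

Counted from the minimum at the reactant end of the path, the energies are electronic, at B3LYP-D3(BJ)/def2-SVP in the gas phase; how far a bond has come is measured by the share made of its change in Wiberg bond order from end to end of the path. This step's barrier is 44.3 kcal/mol and its reaction energy +25.6 kcal/mol. The saddle point in numbers: C6-N7 1.83 Å (bond order 0.50) and N9-N3 2.18 Å (bond order 0.32). The 74 steps of its class, computed alike, have a median of 68% for how far the two breaking bonds have come at the saddle point, and eight of ten lie between 67% and 71%; here it is 69% on the mean: this step lies inside that span. Cut in two at their median reaction energy, +20.4 kcal/mol, these steps stand so: the less uphill half has its saddle points at a median of 68%, the other half at 69%: within a point of each other: in this class the two halves do not part; this step is of the more uphill half. Its class beside two others computed alike, in the order of their median reaction energies; each gives that median and the median of how far the bonds have come at the saddle points: 145 steps of the kind a 1,3-dipolar cycloaddition of an azide to an alkyne: -66.6 kcal/mol, 22%; 53 steps of the kind a [2+2] cycloaddition of a ketene with an alkene to a cyclobutanone: -28.4 kcal/mol, 41%; this step's own class, 74 steps: +20.4 kcal/mol, 68%. On a next step of this step's class allow for 3 points to either side of the class's median: eight of ten or more of its steps lie within that.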